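`C[C:1]1=[N+:8]([O-:6])CCC1.C/[CH:3]=[CH:2]\C=O`

C1-C3 forms and O6-C2 forms in this step, `C[C:1]1=[N+:8]([O-:6])CCC1.C/[CH:3]=[CH:2]\C=O>>C[C@@:1]12CCC[N:8]1[O:6][C@@H:2](C=O)[C@H:3]2C`; no drawn bond breaks outright. C1-N8 drops to a single bond, and C3-C2 drops to a single bond. Reading the partners: in the nitrone `C[C:1]1=[N+:8]([O-:6])CCC1`, C1 is the ring carbon that carries the methyl group, N8 is the ring nitrogen with a formal plus charge, and O6 is bonded to N8 with a formal minus charge. In the alkene `C/[CH:3]=[CH:2]\C=O`, C3 carries a methyl group and C2 carries the formyl group. C1 ends up bonded to C3 and O6 to C2, so C1, N8, O6, C2 and C3 close a new ring. The product `C[C@@H]1[C@H](C=O)ON2CCC[C@@]12C` is drawn with two five-membered rings sharing one bond. As drawn, from left to right, this step is a 1,3-dipolar cycloaddition of a nitrone to an alkene.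

What I want pinned down: how high is the barrier, counted from where, and how far does that number move when the same geometries get another method or a continuum solvent? The saddle point in question is the exo one, with the formyl group s-cis to the reacting C3-C2 double bond. A barrier is one saddle point measured against one zero, and each quote of it has to name that zero.

Here the level is ωB97M-V/def2-TZVP//B3LYP-D3(BJ)/def2-SVP in the gas phase, energies are told in electronic energy and a barrier is measured from the separated molecules, save where something else is named. The saddle point carries a barrier of 13.9 kcal/mol in electronic energy above the separated molecules at ωB97M-V/def2-TZVP//B3LYP-D3(BJ)/def2-SVP in the gas phase.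

Now the starting point. The two partners also form a complex, and that minimum at the reactant end of the path is a zero of its own. Counted from there, the saddle point has a barrier of 23.1 kcal/mol in electronic energy above the complex of the two partners at ωB97M-V/def2-TZVP//B3LYP-D3(BJ)/def2-SVP in the gas phase. How far apart do the two zeros lie? Counted from the complex of the two partners the barrier in electronic energy at B3LYP-D3(BJ)/def2-SVP in the gas phase is 11.5 kcal/mol higher than counted from the separated molecules. One caution: in a basis of this size each partner borrows the other's basis functions once the two are close, which lowers the complex and the transition state by a few kcal/mol against the separated molecules (basis-set superposition).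

Next the level of theory, with the geometries kept as they are. What does each method give? The barrier in electronic energy above the separated molecules in the gas phase, always with the saddle point and the minima on both sides as optimised at B3LYP-D3(BJ)/def2-SVP, comes to 8.1 kcal/mol at B3LYP-D3(BJ)/def2-SVP, 18.9 kcal/mol at B3LYP/6-31G(d), 15.3 kcal/mol at ωB97X-D/def2-TZVP and 13.9 kcal/mol at ωB97M-V/def2-TZVP. Now the shifts against the geometry's own method. In electronic energy in the gas phase, the change from B3LYP-D3(BJ)/def2-SVP to B3LYP/6-31G(d)//B3LYP-D3(BJ)/def2-SVP raises the barrier, counted from the separated molecules, by 10.8 kcal/mol. Likewise, in electronic energy in the gas phase, the change from B3LYP-D3(BJ)/def2-SVP to ωB97X-D/def2-TZVP//B3LYP-D3(BJ)/def2-SVP raises the barrier, counted from the separated molecules, by 7.2 kcal/mol.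

Solvent comes last. Going from the gas phase to a conductor-like polarizable continuum model of acetonitrile at B3LYP-D3(BJ)/def2-SVP, in electronic energy, raises the barrier, counted from the separated molecules, by 2.7 kcal/mol. Alongside that, going from the gas phase to the SMD (solvation model based on density) continuum model of acetonitrile at B3LYP-D3(BJ)/def2-SVP, in electronic energy, raises the barrier, counted from the separated molecules, by 2.6 kcal/mol. Then the second solvent. Going from the gas phase to a conductor-like polarizable continuum model of toluene at B3LYP-D3(BJ)/def2-SVP, in electronic energy, raises the barrier, counted from the separated molecules, by 1.5 kcal/mol. Alongside that, going from the gas phase to the SMD (solvation model based on density) continuum model of toluene at B3LYP-D3(BJ)/def2-SVP, in electronic energy, raises the barrier, counted from the separated molecules, by 2.5 kcal/mol.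

Where does the step lead? The step has a reaction energy that comes to -6.6 kcal/mol in electronic energy between the minima at the two ends of the path at B3LYP-D3(BJ)/def2-SVP in the gas phase. The step shows a reaction energy that comes to -16.6 kcal/mol in electronic energy between the minima at the two ends of the path at ωB97M-V/def2-TZVP//B3LYP-D3(BJ)/def2-SVP in the gas phase.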